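Look at the two reactants as drawn before you think about any energy. The amino member is `N[CH:1]([NH:6][N:7]=O)[CH3:2]`, the hydrogen member is `O=[N:7][NH:6][CH2:1][CH3:2]`. In both, C1 is bonded to the methyl carbon C2 and to N6, and N6 is bonded to the nitroso nitrogen N7. What has been changed? One group on C1: an amino group in one reactant, a hydrogen in the other. Where does it sit? Directly on a reacting atom.

Now set the reactant beside the products, `N[CH:1]([NH:6][N:7]=O)[CH3:2]>>[H]/[N:6]=[CH:1]/N.O=[N:7][CH3:2]`. C1-C2 breaks, N6-N7 breaks, and C2-N7 forms. Between C1 and N6 the drawing goes from a single to a double bond. The four reacting atoms form a ring of four at the saddle point. One product, `CN=O`, is common to both members; the other keeps C1 and N6, and with them the varied group.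

What would you say from the structures alone? The forecaster reasoned that the methyl group leaves C1 with its bonding electrons and that C1 would turn partly cationic at the saddle point. In the hydrogen member, it thought, only the lone pair on N6 could support that charge. In the amino member the forecaster pictured a second nitrogen lone pair on the same carbon, and it expected the charge to be shared between two nitrogens. The forecaster argued that the amino-bearing product would also gain from conjugation with the new double bond, and that part of this gain should be felt at the saddle point. The forecaster saw nothing on the nitroso side that could offset the effect.

Before any energy, the convention: the level is B3LYP-D3/TZVP in the gas phase and the energies are given in electronic energy, unless something else is named; a barrier is counted from the reactant as the data set optimised it on its own. The energies are the RGD1 data set's own, at B3LYP-D3/TZVP; the set assigned each saddle point to its reaction with a trained classifier and reports no path followed from any of them at a DFT level; bond orders and charges are ours, at B3LYP-D3(BJ)/def2-SVP on the data set's geometries.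

Which member has the lower barrier? On that question, the blind forecast that the amino member would have the lower barrier holds: the barrier in electronic energy at B3LYP-D3/TZVP in the gas phase (above the reactant as the data set optimised it on its own) for the amino member, 70.3 kcal/mol, is lower than that for the hydrogen member, 80.8 kcal/mol. For the difference the calculation gives this result: the barrier in electronic energy at B3LYP-D3/TZVP in the gas phase (above the reactant as the data set optimised it on its own) of the amino member lies 10.5 kcal/mol below that of the hydrogen member. On the size of the gap, the blind forecast of 7.0 kcal/mol for the gap by which the amino member would lie below the other, both barriers taken in electronic energy at B3LYP-D3/TZVP in the gas phase (above the reactant as the data set optimised it on its own), came out 3.5 kcal/mol too small.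

Where does each step end up in energy? The calculation finds that the reaction energy in electronic energy at B3LYP-D3/TZVP in the gas phase (between the molecules of the two sides, each as the data set optimised it on its own) for the hydrogen member, 33.0 kcal/mol, is higher than that for the amino member, 21.0 kcal/mol.

Now the two saddle points, and one note on terms: by bond order is meant the Wiberg bond order in the IAO basis, at B3LYP-D3(BJ)/def2-SVP on the data set's geometries. The varied group stands on C1. C1-C2 is the bond to ask about at that atom, and the calculation finds that the two members are about the same in the C1-C2 distance, the mean share of their change in bond order that the three forming and breaking bonds have made and the synchronicity, all at the transition state. For the new bond to the methyl carbon it finds that C2-N7 at the transition state of the amino member, 2.27 Å, is longer than that bond at the transition state of the hydrogen member, 2.22 Å. Within the amino member, C1-C2 is further along than C2-N7 at the transition state of the amino member, and C1-C2 and N6-N7 are about equally far along at the transition state of the amino member. Within the hydrogen member, at the transition state of the hydrogen member, C1-C2 is further along than C2-N7, and N6-N7 is further along than C2-N7 at the transition state of the hydrogen member. As for position, the transition state is central in both members. That leaves the nitrogen-nitrogen bond, where the calculation finds that N6-N7 at the transition state of the hydrogen member, 2.00 Å, is longer than that bond at the transition state of the amino member, 1.86 Å. Does that distance go along with the barrier here?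

In this pair the lower barrier in electronic energy at B3LYP-D3/TZVP in the gas phase goes with the shorter N6-N7 distance at the transition state.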